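Two groups sit at the ends of the three-carbon chain in `C[SiH:8](C)[CH2:5]/[CH:7]=[CH:4]/c1cccc(C#N)c1>>C[SiH:8](C)[C@@H:4](c1cccc(C#N)c1)[CH:7]=[CH2:5]`: a dimethylsilyl group on the methylene end C5, and on C4 a benzene ring that carries a cyano group meta to the chain. The step drawn here, read from left to right, is a 1,3-silyl shift of an allylsilane. In the reactant, Si8 carries two methyl groups, one hydrogen and C5. C5 bears two hydrogens besides Si8 and is joined by a single bond to C7. C7 bears one hydrogen and is joined by a double bond to C4, and C4 bears one hydrogen and the benzene ring. Across that double bond, C5 and the ring are drawn trans. The cyano group stands on a ring carbon separated by one ring position from the carbon attached to C4. Reading across the arrow, one bond to silicon is lost and another is made, with C7 standing between the two carbons involved. Si8-C5 breaks and Si8-C4 forms. C5-C7 rises to a double bond, and C7-C4 drops to a single bond. The two methyl groups and the hydrogen on silicon stay in place, and the benzene ring and its cyano group keep all their bonds. The product is an isomer of the reactant with a terminal vinyl group, C7 and C5, attached to C4. C4 is now a stereocentre, drawn with one defined configuration, and bears hydrogen, the benzene ring, the silyl group and the vinyl group.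

Barriers from the reactant at its lowest located minimum, in electronic energy, in the gas phase, on geometries optimised at B3LYP-D3(BJ)/def2-SVP. Between B3LYP-D3(BJ)/def2-SVP and B3LYP-D3(BJ)/def2-TZVP this step's barrier moves by -1.1 kcal/mol: from 47.2 kcal/mol to 46.1 kcal/mol. Among the 34 steps of its class computed alike the median move is -1.3 kcal/mol; between -1.6 kcal/mol and -1.1 kcal/mol lie eight of ten: this step lies at the upper edge of that span. A next step of this class computed alike: its barrier at B3LYP-D3(BJ)/def2-SVP plus the class's median, give or take 0.3 kcal/mol, is what to expect at B3LYP-D3(BJ)/def2-TZVP: it held in eight of ten or more of these steps. For this step too the sum came within the allowance: 45.9 kcal/mol, 0.2 kcal/mol from its barrier at B3LYP-D3(BJ)/def2-TZVP.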